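Let us begin with the bonds that have to be made and broken, named by their atom labels, and for that you need the reaction in front of you: `C[C:9](=[O:7])[N-:1][N+:3]#[C:5]c1ccc(Br)cc1>>C[c:9]1[o:7][c:5](-c2ccc(Br)cc2)[n:3][n:1]1`. The step drawn here, read from left to right, is a ring closure of an N-acyl nitrile imine to a 1,3,4-oxadiazole.

What do you see on the left? You see an open chain of five heavy atoms, running O7, C9, N1, N3, C5. O7 is joined to C9 by a double bond. N1 carries a formal negative charge and N3 a formal positive charge, and N3 is joined to C5 by a triple bond. The two formal charges cancel, so the reactant is neutral overall. What do you see on the right? You see a five-membered ring with no formal charges at all. Walk round it and you meet C9, O7, C5, N3, N1 and then C9 again.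

Which bond is new? C5-O7 forms, joining the two ends of the chain, and that one bond closes the ring. Does anything break? Nothing does: each bond drawn on the left is still there on the right, and what remains are changes of order. Take them in turn, reading the ring in its form with alternating bonds. C9-O7 drops to a single bond. N1-C9 rises to a double bond. C5-N3 gives up its triple bond and stays in the ring as a double bond.

And what do the reacting atoms bear? C9 carries a methyl group, on both sides of the arrow. C5 carries a phenyl ring with bromine para to the point of attachment, again on both sides. Both nitrogens are bare: each is bonded to its two neighbours in the chain and to nothing else. O7 is a terminal oxygen on the left, and on the right it bridges C9 and C5. Do any hydrogens move? They all stay where they are, on the methyl group and the phenyl ring. How many molecules take part? One goes in and one comes out, and the two nitrogens stay bonded to each other throughout.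

Counted from the minimum at the reactant end of the path, the energies are electronic, at B3LYP-D3(BJ)/def2-SVP in the gas phase; how far a bond has come is measured by the share made of its change in Wiberg bond order from end to end of the path. 5.8 kcal/mol up to the saddle point, -33.6 kcal/mol from end to end of the path. The saddle point has C5-O7 at 2.33 Å (bond order 0.21). At the saddle point the forming bond has come 16% of its way; its class, 97 steps computed alike, has a median of 16%, with eight of ten from 15% to 17%: this step lies at that median. Cut in two at their median reaction energy, -31.8 kcal/mol, these steps stand so: the more downhill half has its saddle points at a median of 16%, the other half at 16%: within a point of each other: in this class the two halves do not part; this step is of the more downhill half. Three classes, computed alike and ordered by their median reaction energies, each with that median and, behind it, the median of how far the bonds have come at its saddle points: 84 steps of the kind a gas-phase insertion of a singlet carbene into the O-H bond of a single alcohol molecule: -62.1 kcal/mol, 50%; this step's own class, 97 steps: -31.8 kcal/mol, 16%; 167 steps of the kind a [2+2] cycloreversion of a beta-lactone to a ketene and a carbonyl compound: +25.3 kcal/mol, 62%. On a next step of this step's class allow for one point to either side of the class's median: eight of ten or more of its steps lie within that. With the geometries unchanged, a better level, ωB97M-V/def2-TZVP, gives this step a reaction energy of -42.5 kcal/mol. At ωB97M-V/def2-TZVP the median reaction energy for this step's class would be about -41 kcal/mol in place of -31.8 kcal/mol.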